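`CC(C)[N+:2]([B-:7](F)(F)[CH2:5][CH:1]=[CH2:8])=[CH2:4]>>CC(C)[N:2]([B:7](F)F)[CH2:4][CH2:8][CH:1]=[CH2:5]`

`C[N+:2]([B-:7](F)(F)[CH2:5][CH:1]=[CH2:8])=[CH2:4]>>C[N:2]([B:7](F)F)[CH2:4][CH2:8][CH:1]=[CH2:5]`

The two reactions drawn here belong to one class: read from left to right, each is a transfer of the allyl group from boron to the imine carbon within the adduct of an allylborane with an imine, over a ring of six, giving an aminoborane.

What stays the same in the isopropyl member and the methyl member is the set of reacting atoms. Each reactant carries a boron atom, B7, with two fluorine atoms and an allyl chain bonded through its methylene carbon C5; C1 stands in the middle of that chain, and C8 is its terminal methylene carbon, joined to C1 by a double bond. B7 is also bonded to N2, and the drawing puts a formal negative charge on B7 and a formal positive charge on N2. N2 is the nitrogen of an imine, doubly bonded to the methylene carbon C4. In both reactions one bond forms, C8-C4, and one breaks, C5-B7. C8-C1 drops to a single bond, C1-C5 rises to a double bond, and N2-C4 drops to a single bond. The one group that changes stands on N2: the isopropyl member has an isopropyl group there, the methyl member a methyl group. N2 lies next to C4 and to B7, each of which is an end of a bond that forms or breaks; N2 is an end of neither. Each product is a neutral aminoborane: N2 bears B7 with its two fluorine atoms, the group of its member, and C4, which begins a chain of four carbons, C4, C8, C1 and C5, ending in the double bond C1-C5.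

No lower barrier is named where the two lie within 1.0 kcal/mol; every barrier below is computed at B3LYP-D3(BJ)/def2-SVP in the gas phase; one set of geometries, from B3LYP-D3(BJ)/def2-SVP, serves both kinds of energy, and the harmonic frequencies come from there too; a barrier means, for both members, the height above the reactant at its lowest located minimum; 298.15 K and 1 atm, ideal gas, are the conditions of the free energies.

In electronic energy, the isopropyl member has a barrier of 7.1 kcal/mol and the methyl member one of 5.5 kcal/mol, a gap of 1.6 kcal/mol with the methyl member as the lower.

The isopropyl member's barrier stands at 8.9 kcal/mol and the methyl member's at 7.2 kcal/mol in free energy, a gap of 1.7 kcal/mol with the methyl member as the lower.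

Going from electronic energy to free energy, the barrier of the isopropyl member moves by +1.8 kcal/mol, that of the methyl member by +1.7 kcal/mol; the gap, the methyl member's barrier less the isopropyl member's, goes from -1.6 kcal/mol to -1.7 kcal/mol: a move of 0.1 kcal/mol.

Taking the counted pairs of the class together, 101 pairs of 97 reactions, by size, the median move is 1.6 kcal/mol for a barrier and 0.3 kcal/mol for a gap, and eight gaps of ten move by 0.7 kcal/mol or less; where the gap is called in electronic energy, in 71 pairs, the order holds in free energy in 64, turns in none and is too close to call in 7; the count takes in this pair too.

Turning to a further pair of the class, take the gap in electronic energy as the estimate of the gap in free energy, usually to within 0.7 kcal/mol; a single barrier is another matter: its median move, 1.6 kcal/mol, is at least twice the gap's, 0.3 kcal/mol; what is counted is what the change of the kind of energy does to a pair's gap, not the error of the harmonic treatment.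

Here the gap moves by 0.1 kcal/mol, which is within the allowance of 0.7 kcal/mol; the pair's order holds: the methyl member has the lower barrier in electronic energy and in free energy.

How often such an estimate holds was counted on some computed cases of the class; for further cases it may hold less often.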